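On the left of `C1CCC(/[CH:2]=[CH:1]/[CH2:4][O:6][C:8]#[N:9])C1>>C1CCC([C@@H:2]([N:9]=[C:8]=[O:6])[CH:1]=[CH2:4])C1` a cyclopentyl ring sits on C2, which is joined by a double bond to C1, and C1 carries one hydrogen and the methylene carbon C4. C4 holds the oxygen O6, and O6 holds the cyano group, with C8 as its carbon and N9 as its nitrogen.

On the right the same atoms are arranged differently. N9 now sits on C2, the cyclopentyl ring stays on C2, and C8 stands between N9 and O6 as the centre of an isocyanate group, while C1 and C4 make up a vinyl group. Nothing is added and nothing leaves: the product is an isomer of the starting material.

Reading the two sides against each other gives the bonds that have to change. N9-C2 forms. O6-C4 breaks. C4-C1 rises to a double bond and C1-C2 drops to a single bond, so the alkene has shifted by one position along the chain. C8-O6 rises to a double bond and N9-C8 drops to a double bond. All six changes belong to the same step, and at its saddle point the reacting atoms form a ring of six atoms.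

C2 changes its character as well. On the left it is a doubly bonded carbon with one hydrogen and the cyclopentyl ring. On the right it carries four different groups: hydrogen, the cyclopentyl ring, the nitrogen and the vinyl group, so it is a stereocentre. The cyclopentyl ring has five carbons, and none of its bonds is among those that change.

No structure was relaxed in a solvent: each number there rests on single points at the gas-phase geometries and is set against the gas phase; energies are electronic, at B3LYP-D3(BJ)/def2-SVP, the barrier counted from the minimum at the reactant end of the path; 0.5 kcal/mol or less counts as about the same. For this shift of the cyanate to the isocyanate, the calculation finds a barrier of 12.6 kcal/mol in the gas phase. In acetonitrile the conductor-like model lowers the barrier by 1.2 kcal/mol and SMD lowers it by 1.6 kcal/mol. In toluene the conductor-like model lowers the barrier by 0.6 kcal/mol and SMD lowers it by 0.8 kcal/mol. Acetonitrile leaves the barrier 0.6 kcal/mol below where toluene leaves it, both in the conductor-like model. By charge is meant the IAO charge. The labelled atoms are, as drawn, C2, C1, C4, O6, C8 and N9, and at them N9-C2 forms, O6-C4 breaks, C4-C1 rises to a double bond, C8-O6 rises to a double bond, C1-C2 drops to a single bond and N9-C8 drops to a double bond. The labelled atoms bear 0.26 e more charge, whatever its sign, at the transition state than at the reactant end of the path. Take 100 steps computed alike whose labelled atoms bear over 0.10 e more charge, signs aside, at the transition state: acetonitrile in the conductor-like model lowers the barrier in 64 of them, leaves it about the same in 20 and raises it in 16; this step is among the 64 with the lower barrier; in SMD acetonitrile lowers this step's barrier.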